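`C/[CH:1]=[CH:5]/[CH:6]=[CH:7]/Cl.FC[CH:4]=[O:9]`

A methyl group sits on C1 and a chlorine on C7, the two ends of the diene `C/[CH:1]=[CH:5]/[CH:6]=[CH:7]/Cl`. Its partner in the fluoro member is the aldehyde `FC[CH:4]=[O:9]`, with C4 double-bonded to O9. The partner in the 4-chlorophenyl member is `Clc1ccc(C[CH:4]=[O:9])cc1`.

What has been changed, and where? Both aldehydes have a methylene carbon on C4. That carbon bears the fluorine in one member and the 4-chlorophenyl ring in the other. The change therefore sits one atom away from a reacting atom.

Which bonds change? The bonds C7-C4 and C1-O9 form, and a ring of six atoms closes, as in `C[C@H:1]1[CH:5]=[CH:6][C@@H:7](Cl)[C@@H:4](CF)[O:9]1`. C4-O9 drops to a single bond, as do C5-C1 and C7-C6, while C6-C5 rises to a double bond.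

What should the change do to the barrier? The forecaster reasoned that a fluorine one carbon from the carbonyl would draw density through the bond framework. It expected this pull to make C4 a better acceptor for C7. It expected the 4-chlorophenyl ring to withdraw only weakly at that distance. The forecaster judged that the pull of the fluorine would outweigh any attractive contact from the ring. The forecaster expected the fluoro member to have the lower barrier, and it guessed a size for the gap.

As a convention, energies are given in electronic energy at ωB97M-V/def2-TZVP//B3LYP-D3(BJ)/def2-SVP in the gas phase and a barrier is counted from the separated molecules, unless something else is named. On the direction, the blind forecast that the fluoro member would have the lower barrier does not hold: the barrier in electronic energy above the separated molecules at ωB97M-V/def2-TZVP//B3LYP-D3(BJ)/def2-SVP in the gas phase for the fluoro member, 21.5 kcal/mol, is higher than that for the 4-chlorophenyl member, 19.2 kcal/mol. The blind forecast of 1.5 kcal/mol for the gap by which the fluoro member would lie below the other, both barriers taken in electronic energy above the separated molecules at ωB97M-V/def2-TZVP//B3LYP-D3(BJ)/def2-SVP in the gas phase, came out 3.8 kcal/mol too large. Member against member, the barrier in electronic energy above the separated molecules at ωB97M-V/def2-TZVP//B3LYP-D3(BJ)/def2-SVP in the gas phase of the 4-chlorophenyl member lies 2.3 kcal/mol below that of the fluoro member.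

What do the two transition states look like? Each is endo, its reacting atoms forming a ring of six. The changed group stands on C4, so the bond to ask about is C7-C4, and then C1-O9. Bond orders are Wiberg bond orders in the IAO basis, at B3LYP-D3(BJ)/def2-SVP. The two members are about the same in the C7-C4 distance, the C1-O9 distance, the share of its change in bond order that C7-C4 has made and the share of its change in bond order that C1-O9 has made, all at the transition state.

Where on the path does each member stand at that point? The transition state is central in both members.

Where does each step end? In each member the step ends in the closed ring, and the reaction energy in electronic energy between the separate, relaxed molecules of the two sides at ωB97M-V/def2-TZVP//B3LYP-D3(BJ)/def2-SVP in the gas phase for the fluoro member, -30.9 kcal/mol, and that for the 4-chlorophenyl member, -30.9 kcal/mol, are about the same.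

How do the two barriers stand at the level used for the geometries? The barrier in electronic energy above the separated molecules at B3LYP-D3(BJ)/def2-SVP in the gas phase for the fluoro member, 15.9 kcal/mol, is higher than that for the 4-chlorophenyl member, 12.5 kcal/mol.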